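What barrier and what lengths of the two forming bonds at the saddle point belong to the step `C(CCNC(=O)/[CH:3]=[CH:8]/c1c(ncs1)C)c1ccccc1.C1[CH:6]=[CH:7][CH:4]=[CH:2]1.c1cccc(Nc2c(=O)c(c2Nc2ccccc2)=O)c1>>C(CCc1ccccc1)NC([C@H:3]1[C@H:8](c2scnc2C)[C@H:6]2C[C@@H:2]1[CH:4]=[CH:7]2)=O.O=c1c(c(Nc2ccccc2)c1Nc1ccccc1)=O`?

The forecaster reasoned that the diphenylsquaramide would bind the amide carbonyl oxygen through its two nitrogen-hydrogen groups and draw electron density out of the amide. That binding should lower the acceptor orbital of the alkene. The forecaster judged the amide a weak activating group because its nitrogen lone pair should donate into the carbonyl. It reasoned that the electron-rich thiazole ring at C8 would also donate into the alkene and that conjugation with the alkene would be partly lost at the saddle point. The forecaster expected these factors to raise the barrier, while the binding of the diphenylsquaramide should offset part of that rise.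

For the geometry, the forecaster reasoned that polarisation by the bound carbonyl would make C8 the electrophilic end of the alkene. It reasoned that C6 should attack C8 first and that C8-C6 should be the shorter of the two bonds. The forecaster expected the thiazole at C8 to stabilise developing charge there and to favour some bonding at C3, so the difference in length should be moderate.

As drawn, C8 carries the thiazole ring, C3 carries the amide carbonyl carbon, and C6 and C2 are the two ends of the diene in the cyclopentadiene. The diphenylsquaramide stands unchanged on both sides of the arrow. C8-C6 and C3-C2 are the new bonds.

The reaction is a Diels-Alder reaction of an unsaturated carbonyl compound with a squaramide beside it.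

Behind both energies and geometries stands OrbMol v2, a neural network potential. The potential was trained to match ωB97M-V with def2-TZVPD. Energies and geometries both carry a correction from a small network taught on related steps at the potential's target DFT level.

Gas-phase electronic energy is meant, counted from the minimum at the start of the path; in that minimum the molecules form one complex.

The computation shows an activation barrier of 22.3 kcal/mol. The blind guess of 18.0 kcal/mol for the barrier proved 4.3 kcal/mol too low. The start is one located arrangement of the partners, in one conformer, which need not be the lowest.

The step comes with a reaction energy of -17.9 kcal/mol from the first minimum to the last, with the products together as one complex. The product carries a C8-C6 length of 1.57 Å at the path's end and a C3-C2 distance of 1.58 Å in the path's last minimum.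

Now the saddle point itself. The bond orders are Wiberg's, by GFN2-xTB. C7-C4 becomes a double bond, while C8-C3, C6-C7 and C4-C2 each drop to a single bond.

The saddle point shows C8-C6 with a bond order of 0.31 in the transition structure and C3-C2 with a bond order of 0.32. For the alkene, it has C8-C3 with a bond order of 1.42. For the diene, it has C6-C7 with a bond order of 1.46, C7-C4 with a bond order of 1.41 and C4-C2 with a bond order of 1.45.

The distances at the transition state complete the answer. The computed structure shows C8-C6 of length 2.22 Å in the transition structure. The forecast of 2.10 Å for C8-C6 lay 0.12 Å too short. C8-C6 in the transition structure, 2.22 Å, and C3-C2, 2.19 Å, are about the same. The blind guess of 2.42 Å for C3-C2 at the saddle came out 0.23 Å too long. A hydrogen bond that is not drawn joins a hydrogen on nitrogen of the diphenylsquaramide to a carbonyl oxygen (two bonds from C3) at all three points. The drawing leaves out a hydrogen bond from another hydrogen on nitrogen of the diphenylsquaramide to a carbonyl oxygen (two bonds from C3), present at all three points. The carbonyl group on the alkene lies away from the diene (exo), and the other approach is not told here.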